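At the saddle point of this step, which of the two new bonds has got further? The reaction as drawn is `CC(C)C[C:1]#[CH:5].C1CO[BH:2]O1>>CC(C)C[C:1](=[CH2:5])[B:2]1OCCO1`. As drawn, from left to right, this step is a hydroboration of an alkyne by a free monomeric borane, boron and hydrogen adding to one side over four centres. Partner A is `[CH:5]#[C:1]CC(C)C`, which bears C1 and C5, and partner B is `[BH:2]1OCCO1`, which bears B2 and H2.

Partner A ends in a triple bond between C1 and C5: C5 carries one hydrogen, and C1 carries a methylene group leading on to a carbon with two methyl groups. Partner B is a five-membered ring of one boron, two oxygens and two carbons. B2 holds H2 beside the two ring oxygens. Two bonds must form, C1-B2 and C5-H2, and one must break, B2-H2. In the product as drawn, C1 and C5 are joined by a double bond, C1 bears boron and the chain, and C5 is a methylene end carrying the former H2. All of this can be read from the drawing, and none of it tells how the three changes share out along the path.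

What has to be known? The length of each bond at the saddle point comes first, and the optimised structure has C1-B2 at 1.74 Å and C5-H2 at 1.65 Å and B2-H2 at 1.28 Å at the transition state. Lengths need their end points. The reactant end has B2-H2 at 1.20 Å at the reactant end of the path, and the product end has C1-B2 at 1.56 Å at the product end of the path and C5-H2 at 1.09 Å.

Can one scale serve all three bonds? The bond orders are of Wiberg's kind, in the IAO basis and the charges are IAO charges. On that scale the saddle point shows C1-B2 with a bond order of 0.54 at the transition state, C5-H2 with a bond order of 0.19 and B2-H2 with a bond order of 0.63. As shares of the whole change, C1-B2 has made 54% of its change in bond order, and C5-H2 has made 20% of its change in bond order. For the bond that breaks, B2-H2 has made 34% of its change in bond order. On the opening question, C1-B2 is further along than C5-H2 at the transition state.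

Where does this point lie between reactant and product? On average the three forming and breaking bonds stand at 36% of their change in bond order at the transition state, and the saddle point is early. Does the path fall into parts? Along the path the bonds change in one stage.

Which pairing of frontier orbitals lies closer? The gap from the HOMO of partner A to the LUMO of partner B at B3LYP-D3(BJ)/def2-SVP, 8.1 eV, is smaller than the gap from the HOMO of partner B to the LUMO of partner A at B3LYP-D3(BJ)/def2-SVP, 8.8 eV. And what becomes of the charge on the atom that takes up H2? The calculation has -0.25 e on C5 at the reactant end of the path and -0.09 e on C5 at the transition state.

Only now does energy enter. What follows is electronic energy at B3LYP-D3(BJ)/def2-SVP in the gas phase, with each barrier counted from the separated molecules, wherever nothing else is named. How high is the pass? The calculation puts the step at a 30.9 kcal/mol barrier at B3LYP-D3(BJ)/def2-SVP in the gas phase, in electronic energy, above the separated molecules. What does it cost to bend each partner into shape? The electronic distortion energy of partner B at B3LYP-D3(BJ)/def2-SVP in the gas phase, 30.6 kcal/mol, is larger than that of partner A, 7.4 kcal/mol. Between the bent partners stands an electronic interaction energy of -7.1 kcal/mol between the two distorted partners at the transition state at B3LYP-D3(BJ)/def2-SVP in the gas phase.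

How firm is the height of the pass? Keeping the structures of the saddle point and of the minima on both sides as B3LYP-D3(BJ)/def2-SVP gave them, the barrier in electronic energy above the separated molecules in the gas phase is 30.9 kcal/mol at B3LYP-D3(BJ)/def2-SVP, 36.5 kcal/mol at B3LYP-D3(BJ)/def2-TZVP, 33.8 kcal/mol at M06-2X/6-311+G(d,p) and 28.8 kcal/mol at PBE0-D3(BJ)/def2-TZVP. Does a continuum of acetonitrile move it? The barrier, counted from the separated molecules, moves by 0.1 kcal/mol on the way from the gas phase into the SMD (solvation model based on density) continuum model of acetonitrile, at B3LYP-D3(BJ)/def2-SVP, in electronic energy: the two values count as about the same.

Where does the step end? It closes with a -51.0 kcal/mol reaction energy at B3LYP-D3(BJ)/def2-SVP in the gas phase, in electronic energy, between the separate, relaxed molecules of the two sides.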